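Two bonds have to be made in `C[C:4]([CH:2]=[CH2:3])=[CH2:9].COC(=O)[C:8](Cl)=[CH2:1]>>COC(=O)[C@@:8]1(Cl)[CH2:9][C:4](C)=[CH:2][CH2:3][CH2:1]1`: C3-C1 and C9-C8.

As drawn, from left to right, this step is a Diels-Alder reaction.

The left side holds two molecules. One of them, `[CH2:3]=[CH:2][C:4](=[CH2:9])C`, is isoprene, a chain of four carbons in the sequence C9, C4, C2, C3, with a methyl group on C4. Its double bonds are C4-C9 and C3-C2, and the single bond C2-C4 links them. The other molecule, `[CH2:1]=[C:8](Cl)C(=O)OC`, is an acrylate ester: C1 is a methylene carbon doubly bonded to C8, and C8 bears a chlorine atom and a methoxycarbonyl group. The right side holds one molecule, `COC(=O)[C@:8]1(Cl)[CH2:1][CH2:3][CH:2]=[C:4](C)[CH2:9]1`, a cyclohexene whose six ring atoms are C8, C9, C4, C2, C3 and C1. No pair of bonded atoms comes apart on the way from one side to the other. C4-C9 drops to a single bond, C3-C2 drops to a single bond, C1-C8 drops to a single bond, and C2-C4 rises to a double bond. In the ring of the product, the methyl group stands on an alkene carbon, C4, while C2 carries one hydrogen. C3, C1 and C9 are methylene carbons. C8 has four different substituents and is a stereocentre, drawn here as one enantiomer.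

By reaction energy is meant the difference between the separate, relaxed molecules of the two sides; only the level of the energy changes: the geometries are those of B3LYP-D3(BJ)/def2-SVP; the energies are electronic, in the gas phase. This step's reaction energy is -41.1 kcal/mol at B3LYP/def2-SVP and -50.1 kcal/mol at B3LYP-D3(BJ)/def2-SVP: a shift of -9.0 kcal/mol. Among the 4,069 steps counted for this class, the same change of level shifts the reaction energy by -9.3 kcal/mol in the median, by -11.3 kcal/mol to -7.7 kcal/mol in eight of ten; among those counted, this step lies inside that span. With a further step of this class in hand, take 9.3 kcal/mol off the value at B3LYP/def2-SVP, and the result estimates its reaction energy at B3LYP-D3(BJ)/def2-SVP; the margin is 2.0 kcal/mol, that span's farthest reach from its median; such a margin covers the move from one level to the other and says nothing of the error left at the second. Worked on this step, -41.1 kcal/mol less 9.3 kcal/mol makes -50.4 kcal/mol; the value computed at B3LYP-D3(BJ)/def2-SVP is -50.1 kcal/mol; 0.3 kcal/mol apart, inside the margin.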